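`[Au+:3]<-1(<-[C:1](#[C:5]1C)c1c([NH2:2])ccc(c1)C(N[C@H](c1ccccc1)CC)=O)<-[C:4]1N(c2c(cccc2C)C)C=CN1c1c(C)cccc1C`

A: On both sides of the step, gold keeps its carbene and its bond to C1, C1-C5 stays intact, and the arene keeps its amide with the phenylpropyl group on nitrogen.

B: The step reads `[Au+:3]<-1(<-[C:1](#[C:5]1C)c1c([NH2:2])ccc(c1)C(N[C@H](c1ccccc1)CC)=O)<-[C:4]1N(c2c(cccc2C)C)C=CN1c1c(C)cccc1C>>[Au:3](<-[C:4]1N(C=CN1c1c(C)cccc1C)c1c(cccc1C)C)[C:1]1c2c([NH2+:2][C:5]=1C)ccc(c2)C(=O)N[C@@H](CC)c1ccccc1`.

A: The origin of the energies and structures is a neural network potential, OrbMol v2. What sits on Au3?

B: The ligands on Au3 at the start include a dixylyl imidazolylidene carbene. Beside it, the alkyne C1-C5 holds the metal side-on, with a methyl on C5 and the arene on C1. N2 is an amino group on the ring carbon next to the one bearing the alkyne, and the amide sits para to N2. The step is the attack of an ortho heteroatom on an aryl alkyne bound to gold.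

A: By the drawing, C5-N2 forms, and Au3-C5 breaks. The end holds a new ring fused to the arene, with gold on C1 alone.

B: The forecaster had the structures, the type of step, the method and a remark on the start, and no number. The forecaster read the carbene as a strong donor whose two dimethylaryl wings shielded gold without reaching the reacting edge, which tempered the electrophilicity of the alkyne at little steric cost. It took the cation to polarise the alkyne, putting positive character on C5 while gold slipped toward C1 to end as a sigma bond there. It judged N2 a weak nucleophile, its lone pair spread into the ring and drained further by the amide para to it, though it reasoned that the methyl on C5 helped by stabilising positive charge. The main penalty, in its view, was geometry: an endo closure onto a rigidly held alkyne, with a poor angle of approach and a strong bend. It weighed the rigid ring and the strong gold-carbon sigma bond against a charged ammonium with no base to relieve it and the lost link between nitrogen and ring, and it expected an almost even balance tipped slightly uphill. It reasoned that this balance and the strained approach placed the saddle point fairly late, with gold sliding to C1 and Au3-C5 stretched well beyond its bound length.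

A: OrbMol v2 imitates ωB97M-V/def2-TZVPD, and a small network trained at this level on similar steps corrected its electronic energies.

B: The whole is a singly charged cation, treated without a counterion.

A: The scale is gas-phase electronic energy, from the starting minimum.

B: The step takes a climb of 17.6 kcal/mol to the saddle point. One initial conformer lies behind the barrier.

A: And the verdict on that figure?

B: On the barrier the forecaster named 16.5 kcal/mol, which is 1.1 kcal/mol too low.

A: What lies past the saddle point?

B: The second minimum sits 2.7 kcal/mol below the first, and the profile gives 20.3 kcal/mol for the reverse step. The forecast of 2.0 kcal/mol for the end minus the start ended up 4.7 kcal/mol too high. The electronic energies hold no zero-point energy.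

A: Now the two bonds in play?

B: At the transition state C5-N2 is 2.30 Å, at the end 1.52 Å. On C5-N2 in the transition structure the forecaster offered 2.00 Å, which is 0.30 Å too short. Au3-C5 is 2.24 Å at the start, 2.75 Å at the saddle point and 3.09 Å at the end. For Au3-C5 in the transition state the guess stood at 2.70 Å, 0.05 Å too short.

A: And the rest of the frame around gold?

B: Au3-C1 moves from 2.27 Å at the start to 2.08 Å at the saddle and to 2.04 Å at the end. C1-C5 moves from 1.23 Å through 1.26 Å at the saddle point to 1.33 Å. The angle Au3-C1-C5 moves from 73° at the start to 108° at the transition state and to 131° at the end, and the angle C4-Au3-C1 is 170° at the saddle point and 171° at the end.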